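The bonds to be made and broken in `CNC(=O)/[C:3](=[CH:7]/[CH:2]=[CH2:6])[CH:1]=[CH2:4]>>CNC(=O)[C:3]1=[CH:1][CH2:4][CH2:6][CH:2]=[CH:7]1` can be read off the atom labels. As drawn, from left to right, this step is a 6 pi electrocyclic ring closure. C6-C4 is the one bond that forms, and no bond breaks; the other five changes are changes of bond order along the carbon chain. The reactant is an open chain of six carbons, running C4, C1, C3, C7, C2, C6, with double bonds at C1-C4, C7-C3 and C6-C2 and single bonds at C3-C1 and C2-C7. C4 and C6 are the two chain ends, and each is a methylene end with two hydrogens. C1, C7 and C2 each bear one hydrogen. C3 bears no hydrogen: it carries the methylamide group through the carbonyl carbon, and the nitrogen of that group bears one hydrogen and one methyl group. This is the one substituent on the chain. Across C7-C3, as drawn, the methylamide group stands trans to C2. C1 and C2 stand cis to each other across that double bond. In the step, C6-C4 forms and joins the two chain ends. C1-C4, C7-C3 and C6-C2 each drop to a single bond, while C3-C1 and C2-C7 each rise to a double bond. The product `CNC(=O)[C:3]1=[CH:1][CH2:4][CH2:6][CH:2]=[CH:7]1` contains a new six-membered ring of C3, C1, C4, C6, C2 and C7, with C4 and C6 as neighbouring methylene carbons and the methylamide group on C3, a carbon of the new C3-C1 double bond.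
Barriers from the reactant at its lowest located minimum, in electronic energy, in the gas phase, on geometries optimised at B3LYP-D3(BJ)/def2-SVP. This step's barrier is 25.9 kcal/mol at B3LYP-D3(BJ)/def2-SVP and 26.6 kcal/mol at B3LYP-D3(BJ)/def2-TZVP: it moves by +0.7 kcal/mol. Among the 171 steps of its class computed alike the median move is +0.6 kcal/mol; between +0.1 kcal/mol and +1.0 kcal/mol lie eight of ten: this step lies inside that span. Add the class's median to a barrier at B3LYP-D3(BJ)/def2-SVP: in eight of ten or more of these steps the sum lay within 0.5 kcal/mol of the barrier at B3LYP-D3(BJ)/def2-TZVP; on a next step of the class allow for as much. Tried on this step: 26.5 kcal/mol expected, 26.6 kcal/mol found at B3LYP-D3(BJ)/def2-TZVP: off by 0.1 kcal/mol, inside the allowance.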